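`COC(C)(O)[CH:7](C)[C:9]#[N:4]`

The reacting atoms sit at the cyano end of an open-chain molecule: C7 bears one hydrogen, a methyl group and the cyano carbon C9, and its fourth neighbour is a carbon that carries a methoxy group, a hydroxyl group and a methyl group, as the drawn reaction `COC(C)(O)[CH:7](C)[C:9]#[N:4]>>COC(C)(O)[CH:7](C)[N+:4]#[C-:9]` makes plain. The class of this step gathers steps that start from one molecule, drawn from two public data sets and recomputed at one level, in each of which, as here, a carbon-nitrogen bond forms and a carbon-carbon bond breaks. For the class it counts which bonds change and which of them share an atom, nothing else in the molecule; no member has more than 10 non-hydrogen atoms. The reactant is a nitrile whose C9 is joined to C7 by a single bond and to the terminal nitrogen N4 by a triple bond. N4 has no other neighbour, and every atom of the reactant is drawn without a formal charge. The carbon next to C7, with its two oxygen atoms, is a hemiketal carbon. Two bonds change, and both sit at C7: C7-C9 breaks and the new bond C7-N4 forms. The product is the isocyanide, in which C7 bears nitrogen where it bore carbon: N4 now has C7 and C9 as neighbours and carries a formal positive charge, and C9, bonded to N4 alone, is the terminal atom with a formal negative charge. Both barriers count from the minimum at the reactant end of the path, at B3LYP-D3(BJ)/def2-SVP in the gas phase, with geometries and harmonic frequencies of that level; in this class one molecule passes through the saddle point. At absolute zero the vibrations still hold energy, the zero-point energy; its change up to the saddle point corrects the electronic barrier. In electronic energy the barrier is 63.2 kcal/mol, with zero-point energy 61.2 kcal/mol: this step's correction comes to -2.0 kcal/mol. Counted over 250 of the class's steps, the correction has a median of -2.1 kcal/mol; the middle four fifths reach from -3.1 kcal/mol to -1.7 kcal/mol; the step told here lies inside that range. Taking 2.1 kcal/mol off the electronic barrier of each of these steps gave the one with zero-point energy to within 1.0 kcal/mol in at least four cases in five: the margin to keep. Applied here the rule yields 61.1 kcal/mol, the calculation 61.2 kcal/mol; that leaves 0.1 kcal/mol, which is inside the margin.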